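Which bonds change in `[N-:7]=[N+:2]=[O:4].C[C:3]#[C:6]c1ccco1>>C[c:3]1[n:7][n:2][o:4][c:6]1-c1ccco1`, and what stands on each side of this step? The step drawn here, read from left to right, is a 1,3-dipolar cycloaddition of nitrous oxide to an alkyne. O4-C6 and N7-C3 are the bonds to be made, and neither exists on the left. No bond has to be broken outright; O4-N2 drops to a single bond, and C6-C3, a triple bond on the left, is a ring bond on the right. Nitrous oxide is a chain of three atoms, drawn with two double bonds: N7 at one end with a formal negative charge, N2 in the centre with a formal positive charge, and uncharged O4 at the other end. The alkyne carries a methyl group on C3. On C6 it carries a furan ring, attached through the ring carbon next to the furan oxygen. The oxygen end of the chain bonds to the furan-bearing carbon, and the nitrogen end bonds to the methyl-bearing carbon. The right side is one molecule without formal charges. Its new five-membered ring runs C3, N7, N2, O4, C6 and back to C3, with two neighbouring nitrogens and one oxygen among its members. Reaction energies are differences between the separate, relaxed molecules of the two sides; both levels are run on one set of geometries, from B3LYP-D3(BJ)/def2-SVP; the comparison is of electronic energies in the gas phase. At B3LYP/def2-SVP this step's reaction energy is -39.5 kcal/mol; at B3LYP-D3(BJ)/def2-SVP it is -44.4 kcal/mol; the shift is -4.9 kcal/mol. Over 119 counted steps of this class, shifts run from -6.0 kcal/mol to -3.9 kcal/mol in eight cases of ten, with a median of -4.3 kcal/mol; this step is among those counted and lies inside that span. On a further step of the class, the estimate of the reaction energy at B3LYP-D3(BJ)/def2-SVP is the value at B3LYP/def2-SVP less 4.3 kcal/mol, with a margin of 1.7 kcal/mol (how far that span reaches from its median); such a margin covers the move from one level to the other and says nothing of the error left at the second. For this step the rule yields -39.5 kcal/mol less 4.3 kcal/mol, that is -43.8 kcal/mol; the value computed at B3LYP-D3(BJ)/def2-SVP is -44.4 kcal/mol; the two values lie 0.6 kcal/mol apart, inside the margin; taken over unchanged, the value at B3LYP/def2-SVP would lie 4.9 kcal/mol from the one at B3LYP-D3(BJ)/def2-SVP.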